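`C[C:3]1=[C:1](c2ccco2)[CH2:2][C:5](=O)[O:4][CH2:8]1`

The reactant is a six-membered ring with one oxygen atom in it. C5 is a carbonyl carbon: it carries an oxygen outside the ring and is joined to the ring oxygen O4 and to the methylene carbon C2. On its other side O4 is joined to another methylene carbon, C8. C8 is bonded to C3, which bears a methyl group, and C2 is bonded to C1, which bears a furan ring. C1 and C3 are joined by the ring's double bond, so the furan ring and the methyl group stand on the two ends of that double bond.

The whole step is drawn as `C[C:3]1=[C:1](c2ccco2)[CH2:2][C:5](=O)[O:4][CH2:8]1>>C[C:3]([C:1](c1ccco1)=[CH2:2])=[CH2:8].O=[C:5]=[O:4]`. The step drawn here, read from left to right, is a retro-hetero-Diels-Alder loss of carbon dioxide from a 3,6-dihydro-2-pyranone to a diene.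

The two sides of the arrow show what must change. Two bonds break, C2-C5 and C8-O4. C1-C3 drops to a single bond. C2-C1 and C3-C8 each rise to a double bond, and O4-C5 rises to a double bond in carbon dioxide. Every bond of the ring has a part in the step, while C1 keeps the furan ring and C3 keeps the methyl group. C2 and C8 become the two methylene ends of the diene. Two things stay open. Where on the path does the transition state lie, and how high is it? And do the two bonds break together or one after the other?

How do the two breaking bonds, C2-C5 and C8-O4, stand at a point on the climb? For the energies, barriers are counted from the minimum at the reactant end of the path; unless something else is named they are given in electronic energy, in the gas phase, at B3LYP-D3(BJ)/def2-SVP. For the bonds, bond orders are Wiberg bond orders in the IAO basis. 23% into the stretch of the path in which the bonds change, the electronic energy at B3LYP-D3(BJ)/def2-SVP in the gas phase stands at 28.0 kcal/mol above the minimum at the reactant end of the path; C2-C5 is 1.55 Å long (bond order 0.90), C8-O4 is 1.89 Å long (0.64).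

Where, then, is the transition state? The transition state comes at 52% of the stretch of the path in which the bonds change, and judged by how far the bond changes have come, the transition state is central. For the height of this saddle point the calculation gives a barrier of 38.0 kcal/mol in electronic energy above the minimum at the reactant end of the path at B3LYP-D3(BJ)/def2-SVP in the gas phase, beside a barrier of 44.0 kcal/mol in electronic energy above the minimum at the reactant end of the path at ωB97M-V/def2-TZVP//B3LYP-D3(BJ)/def2-SVP in the gas phase.

How do the two breaking bonds stand at the transition state itself? 52% into the stretch of the path in which the bonds change, the electronic energy at B3LYP-D3(BJ)/def2-SVP in the gas phase stands at 38.0 kcal/mol above the minimum at the reactant end of the path; C2-C5 is 1.69 Å long (bond order 0.70), C8-O4 is 2.29 Å long (0.23). C8-O4 is further along than C2-C5 at the transition state.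

And over the whole path, do they break together or one after the other? The path runs in one stage. Along the path C2-C5 lags behind C8-O4. C8-O4 is half changed at 36% of the stretch of the path in which the bonds change, and C2-C5 is half changed at 67% of that stretch.

Beyond the transition state, the same two bonds are the ones to look at once more. 74% into the stretch of the path in which the bonds change, the electronic energy at B3LYP-D3(BJ)/def2-SVP in the gas phase stands at 32.9 kcal/mol above the minimum at the reactant end of the path; C2-C5 is 1.96 Å long (bond order 0.36), C8-O4 is 2.50 Å long (0.06). At 74% of that stretch the path is not yet at its end: the energy there lies 31.2 kcal/mol above the minimum at the product end of the path. The calculation gives a reaction energy of 1.7 kcal/mol in electronic energy between the minima at the two ends of the path at B3LYP-D3(BJ)/def2-SVP in the gas phase.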